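`[H]/N=[C:4](/C)[N:3](N)[C:8](N)=[CH2:9]`

C9-C4 forms and C4-N3 breaks: those are the two events that turn `[H]/N=[C:4](/C)[N:3](N)[C:8](N)=[CH2:9]` into `[H]/N=[C:4](/C)[CH2:9]/[C:8](N)=[N:3]/N`. Read from the drawn structures, the amidine carbon C4, which carries a methyl group and an imine nitrogen, leaves the hydrazine nitrogen N3 and ends up on the methylene carbon C9. The frame between them adjusts accordingly. C9-C8 drops to a single bond. C8-N3 rises to a double bond. C8 keeps its amino group throughout, and N3 keeps its own.

What does the saddle point look like? The reacting atoms C4, N3, C8 and C9 form a ring of four atoms there. The saddle point and the minima on both sides of it were optimised at B3LYP-D3(BJ)/def2-SVP in the gas phase; every other level named below is a single point on those structures.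

A sceptic now has to ask what exactly a barrier means before accepting one. From which minimum is it counted, in which kind of energy, and at which level? The convention is this: what follows is electronic energy at B3LYP-D3(BJ)/def2-SVP in the gas phase wherever nothing else is named, with each barrier counted from the minimum at the reactant end of the path.

The next thing to know is how firmly the number is tied to that level. What does the dispersion term alone do to it? According to the calculation, at B3LYP-D3(BJ)/def2-SVP, in electronic energy, the D3(BJ) dispersion term moves the barrier, counted from the minimum at the reactant end of the path, by 0.7 kcal/mol, which counts as about the same.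

And what happens when both the functional and the basis set are exchanged? Here, set against B3LYP-D3(BJ)/def2-SVP, ωB97M-V/def2-TZVP//B3LYP-D3(BJ)/def2-SVP lowers the barrier, counted from the minimum at the reactant end of the path, by 1.4 kcal/mol, both in electronic energy in the gas phase.

With the shifts known, how high is the barrier itself at each level? Taken in the same order, with the saddle point and the minima on both sides kept as optimised at B3LYP-D3(BJ)/def2-SVP, the barrier in electronic energy above the minimum at the reactant end of the path in the gas phase comes to 45.2 kcal/mol at B3LYP-D3(BJ)/def2-SVP, 44.5 kcal/mol at B3LYP/def2-SVP and 43.9 kcal/mol at ωB97M-V/def2-TZVP.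

One question remains: where does the product end of the path lie relative to the reactant end? The geometry's own level yields a -7.8 kcal/mol reaction energy in electronic energy between the minima at the two ends of the path at B3LYP-D3(BJ)/def2-SVP in the gas phase. Leaving out the dispersion term, one finds a -8.9 kcal/mol reaction energy in electronic energy between the minima at the two ends of the path at B3LYP/def2-SVP//B3LYP-D3(BJ)/def2-SVP in the gas phase. The third level returns a -10.8 kcal/mol reaction energy in electronic energy between the minima at the two ends of the path at ωB97M-V/def2-TZVP//B3LYP-D3(BJ)/def2-SVP in the gas phase.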